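In `O=[C:1]1CO[CH2:6][O:7]1>>O=[CH:1]CO[CH:6]=[O:7]`, the bond to be made is C1-H6, and the bonds to be broken are C6-H6 and C1-O7. In this step, as in every member of its class, a carbon-hydrogen bond forms, a carbon-hydrogen bond breaks, a carbon-oxygen bond breaks and a carbon-oxygen single bond becomes a double bond; the members are steps that start from one molecule, all from two public data sets and recomputed here. For the class it counts which bonds change and which of them share an atom, nothing else in the molecule; no member has more than 9 non-hydrogen atoms. The reactant is a cyclic ester with a ring of five atoms: C1, an unlabelled methylene carbon, an unlabelled ether oxygen, C6 and O7. C1 is the carbonyl carbon of the ester; it bears the carbonyl oxygen outside the ring and is bonded to the ring methylene carbon and to O7. C6 is a second methylene carbon, placed between the ether oxygen and O7, and H6 is one of its two hydrogens. O7 is the ester oxygen of the ring, with single bonds to C1 and C6. The two carbons that exchange H6 are therefore the two ring neighbours of O7. At the saddle point, C1, H6, C6 and O7 form a ring of four atoms. The product is an open chain: the loss of C1-O7 opens the ring, C1 now bears the former H6 as the hydrogen of an aldehyde group, and C6 bears one hydrogen and a double bond to O7, as the central carbon of a formate ester whose single-bonded oxygen is the ether oxygen of the reactant. The two barriers told here count from the minimum at the reactant end of the path; in this class one molecule passes through the saddle point; all at B3LYP-D3(BJ)/def2-SVP, geometries and harmonic frequencies too, as an ideal gas at 298.15 K and 1 atm. A free energy of activation holds more than the electronic barrier: the changes in zero-point energy and thermal enthalpy, and the entropy change times minus the temperature. -4.2 kcal/mol: that is the correction of this step, whose barrier is 72.2 kcal/mol in electronic energy and 68.0 kcal/mol in free energy. Counted over 63 of the class's steps, the correction has a median of -4.1 kcal/mol; the middle four fifths reach from -5.7 kcal/mol to -2.8 kcal/mol; the step told here lies inside that range. An estimate for a further step of the class: its electronic barrier with 4.1 kcal/mol taken off, give or take 1.6 kcal/mol; at least four counted steps in five bear that out. Here: 72.2 kcal/mol less 4.1 kcal/mol leaves 68.1 kcal/mol, against 68.0 kcal/mol computed: 0.1 kcal/mol apart, inside the margin.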